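`O=C(c1ccc([C:3]#[N+:8][S-:6])cc1)C(F)(F)F.CO[CH:2]=[CH2:9]`

Start with the drawing, and look at what sits on each reacting atom. In the nitrile sulfide you have C3 triply bonded to N8, and N8 bonded to S6, with a formal plus on N8 and a formal minus on S6. C3 carries a benzene ring, and at the opposite position of that ring sits a ketone carbonyl bearing a trifluoromethyl group. In the alkene, C2 carries a methoxy group and one hydrogen, and C9 is the methylene end. Here is the step as drawn: `O=C(c1ccc([C:3]#[N+:8][S-:6])cc1)C(F)(F)F.CO[CH:2]=[CH2:9]>>CO[C@H:2]1[C:3](c2ccc(C(=O)C(F)(F)F)cc2)=[N:8][S:6][CH2:9]1`

The step drawn here, read from left to right, is a 1,3-dipolar cycloaddition of a nitrile sulfide to an alkene.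

Now read the two sides against each other. Two bonds form, C3-C2 and S6-C9. C2-C9 drops to a single bond. C3-N8 is drawn triple on the left and double on the right, and the formal charges on N8 and S6 are gone on the right. The product is a five-membered ring holding one sulfur, one nitrogen and three carbons. In that ring, C3 keeps its benzene ring and C2 keeps its methoxy group, while S6 is bonded to N8 and to C9.

You need two conventions for what comes next. By bond order is meant the Wiberg bond order in the IAO basis. As for the energies, unless something else is named, an energy here is an electronic energy at B3LYP-D3(BJ)/def2-SVP in the gas phase, and a barrier is counted from the complex of the two partners.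

Walk the path from the reactant end, and keep your eye on C3-C2 and S6-C9. At 23% of the stretch of the path in which the bonds change the electronic energy at B3LYP-D3(BJ)/def2-SVP in the gas phase is 13.9 kcal/mol above the complex of the two partners, with C3-C2 at 2.38 Å (bond order 0.16), S6-C9 at 2.78 Å (0.15).

Where does the transition state lie? The transition state lies at 38% of the stretch of the path in which the bonds change.

How high does it stand? The calculation gives a barrier of 15.9 kcal/mol in electronic energy above the complex of the two partners at B3LYP-D3(BJ)/def2-SVP in the gas phase. Beside it stands a barrier of 18.5 kcal/mol in electronic energy above the complex of the two partners at ωB97M-V/def2-TZVP//B3LYP-D3(BJ)/def2-SVP in the gas phase.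

And how far have the bond changes come at that point? Judged by how far the bond changes have come, the transition state is early. Along the path the bonds change in one stage.

Now pass over the top, and look again at C3-C2 and S6-C9. At 96% of the stretch of the path in which the bonds change the electronic energy at B3LYP-D3(BJ)/def2-SVP in the gas phase is 18.5 kcal/mol below the complex of the two partners, with C3-C2 at 1.60 Å (bond order 0.92), S6-C9 at 2.12 Å (0.89). At 96% of that stretch the path is not yet at its end: the energy there lies 14.0 kcal/mol above the minimum at the product end of the path. For the step as a whole, the calculation arrives at a reaction energy in electronic energy between the minima at the two ends of the path at B3LYP-D3(BJ)/def2-SVP in the gas phase that comes to -32.5 kcal/mol. B3LYP-D3(BJ)/def2-SVP puts this step's reaction energy too high: on the same geometries ωB97M-V/def2-TZVP gives -43.2 kcal/mol.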